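Which groups sit at the reacting atoms? The triazine `C[c:3]1nc[cH:1][n:6][n:7]1` carries a methyl group on C3, a ring carbon bonded to N7 and to the unlabelled ring nitrogen, while C1 bears a hydrogen and is bonded to N6. In the alkyne `[CH:8]#[C:5]SC`, C5 bears a methylthio group and the terminal carbon C8 bears a hydrogen.

What is the change as a whole? The step is written `C[c:3]1nc[cH:1][n:6][n:7]1.CS[C:5]#[CH:8]>>CS[c:5]1[cH:1]cn[c:3](C)[cH:8]1.[N:6]#[N:7]`. As drawn, from left to right, this step is a Diels-Alder reaction of a triazine or pyridazine with an alkyne in which dinitrogen leaves in the same kinetic step. From the saddle point the path followed at this level leads down to the aromatic ring and dinitrogen and passes the bicyclic adduct's geometry without stopping at a minimum.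

Which bonds change, and between which atoms? Two bonds form, C3-C8 and C1-C5, and they join the two alkyne carbons to the triazine ring. Two bonds break, C3-N7 and N6-C1, and N6 and N7 leave as dinitrogen, `N#N`.

What is new in the product? In the pyridine `CS[c:5]1[cH:1]cn[c:3](C)[cH:8]1`, the new six-membered ring holds C5 and C8 where N6 and N7 stood. The methylthio group on C5 lies across the ring from the ring nitrogen, the methyl group on C3 lies next to that nitrogen, and C1 and C8 each bear a hydrogen.

On geometries from B3LYP-D3(BJ)/def2-SVP throughout: electronic energies in the gas phase, with barriers from the separated molecules. This step's barrier reads 18.8 kcal/mol at B3LYP-D3(BJ)/def2-SVP and 22.2 kcal/mol at ωB97M-V/def2-TZVP, a move by +3.4 kcal/mol. Among the 296 steps of its class computed alike the median move is +4.1 kcal/mol; between +3.0 kcal/mol and +6.4 kcal/mol lie eight of ten: this step lies inside that span. The class's median added to the barrier at B3LYP-D3(BJ)/def2-SVP estimates the barrier at ωB97M-V/def2-TZVP for a next step computed alike, 2.3 kcal/mol being the allowance: in eight of ten cases or more a counted step stayed within the allowance. Left as it stands, this step's 18.8 kcal/mol at B3LYP-D3(BJ)/def2-SVP lies 3.4 kcal/mol from its barrier at ωB97M-V/def2-TZVP; once the median is added the distance is 0.7 kcal/mol (the sum: 22.9 kcal/mol): within the allowance. This step belongs to the 296 steps counted.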